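The bonds that have to be broken in `N#Cc1ccc([C:4]2=[CH:10][CH:8]=[CH:6][CH2:5][S:3](=O)(=O)[CH2:1]2)cc1>>N#Cc1ccc([C:4](/[CH:10]=[CH:8]\[CH:6]=[CH2:5])=[CH2:1])cc1.O=[S:3]=O` are C5-S3 and C1-S3, and no bond is drawn between atoms that stand apart in the reactant. The step drawn here, read from left to right, is a cheletropic loss of sulfur dioxide from a 2,7-dihydrothiepine 1,1-dioxide to a hexa-1,3,5-triene whose middle double bond is cis along the chain. The reactant is a seven-membered ring, counted through C4, C10, C8, C6, C5, S3 and C1. S3 bears two doubly bonded oxygens and has a methylene carbon on each side, C1 and C5. C1 is joined to C4, and C5 is joined to C6. The remaining ring atoms form a chain of four carbons, C4, C10, C8 and C6, drawn with double bonds at C10-C4 and C6-C8 and a single bond at C8-C10. C4 is the one substituted atom of that chain: it carries a phenyl ring with a cyano group at the para position, while C10, C8 and C6 bear one hydrogen each. C1 and C5 each carry two hydrogens and no other substituent. In the drawn products, C5-C6 rises to a double bond, as do C8-C10 and C4-C1, while C6-C8 and C10-C4 each drop to a single bond. The organic product is an open chain of six carbons with C1 and C5 as its methylene ends and the cyanophenyl group on C4. S3 now bears its two oxygens alone, as a separate molecule of sulfur dioxide. One level throughout, B3LYP-D3(BJ)/def2-SVP, gas phase, geometries and harmonic frequencies included; in this class one molecule passes through the saddle point; each barrier is taken from the reactant at its lowest located minimum. No vibration is ever at rest; what all of them keep at absolute zero is the zero-point energy, and its change enters the barrier. With zero-point energy the barrier of this step reads 18.6 kcal/mol, in electronic energy 21.3 kcal/mol: they differ by the correction, -2.7 kcal/mol. 109 of this class's steps give a median correction of -2.7 kcal/mol; their middle four fifths span -3.0 kcal/mol to -2.5 kcal/mol; the step told here lies inside that range. An estimate for a further step of the class: its electronic barrier with 2.7 kcal/mol taken off, give or take 0.3 kcal/mol; at least four counted steps in five bear that out. Checked on this step itself: 18.6 kcal/mol from the rule, 18.6 kcal/mol from the calculation, a distance of 0.0 kcal/mol, inside the margin. On the same geometries the more reliable ωB97M-V/def2-TZVP gives this step an electronic barrier of 38.1 kcal/mol.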